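Bonds to make in `CC(C)[N:8]=[N+:9]=[N-:2].CCS(=O)(=O)[C:6]#[N:3]>>CCS(=O)(=O)[c:6]1[n:8](C(C)C)[n:9][n:2][n:3]1`: N8-C6 and N2-N3. As drawn, nothing breaks. C6-N3 starts as the triple bond of the cyano group and ends as a ring bond, and N8-N9 and N9-N2 start as double bonds of the azide and end as ring bonds too. The product is a five-membered ring of one carbon and four nitrogens, with the ethylsulfonyl group on the carbon.

Now the pair. The isopropyl member starts from `CC(C)[N:8]=[N+:9]=[N-:2]`, the methyl member from `C[N:8]=[N+:9]=[N-:2]`, and both meet the same cyano compound, `CCS(=O)(=O)[C:6]#[N:3]`. The one thing that differs is the group on N8. That group sits directly on a reacting atom: N8 is the nitrogen that gains the new bond to C6.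

What I want from this pair: how high is the barrier in each member? With the group right on N8, how far has N8-C6 come at the transition state in each, and how far N2-N3, at the opposite end of the azide? Does the charge on N8 shift between the members, and what about C6, N2 and N3? Where does each reaction end?

Energies now. What follows is electronic energy at ωB97M-V/def2-TZVP on geometries from B3LYP-D3(BJ)/def2-SVP in the gas phase wherever nothing else is named, with each barrier counted from the separated molecules. Taking the swap of the group on N8, going from the isopropyl member to the methyl member raises the barrier in electronic energy above the separated molecules at ωB97M-V/def2-TZVP//B3LYP-D3(BJ)/def2-SVP in the gas phase by 1.1 kcal/mol, from 13.2 kcal/mol to 14.3 kcal/mol.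

On to the transition states. By bond order is meant the Wiberg bond order in the IAO basis, by charge the IAO charge, at B3LYP-D3(BJ)/def2-SVP. As for the position on the path, the transition state is early in both members. N8-C6 carries the changed group at one end. N2-N3 lies at the opposite end of the azide. The charges on the four atoms of these two bonds complete the set to compare. Side by side, the two members are about the same in the share of its change in bond order that N8-C6 has made, the share of its change in bond order that N2-N3 has made, the charge on N8, the charge on N2, the charge on C6 and the charge on N3, all at the transition state.

Next, the end of the step: the reaction energy in electronic energy between the separate, relaxed molecules of the two sides at ωB97M-V/def2-TZVP//B3LYP-D3(BJ)/def2-SVP in the gas phase for the isopropyl member, -43.3 kcal/mol, and that for the methyl member, -42.9 kcal/mol, are about the same. Closing check on the barriers: the barrier in electronic energy above the separated molecules at B3LYP-D3(BJ)/def2-SVP in the gas phase for the methyl member, 6.2 kcal/mol, is higher than that for the isopropyl member, 4.1 kcal/mol.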